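The bonds to account for are read off the reaction as drawn: `C/C(=N\NC(=O)c1ccncc1)c1cccc(CN2CCNCC2)[c:6]1[O-:2].Fc1ccc([CH2:1][Br:5])cc1>>C/C(=N\NC(=O)c1ccncc1)c1cccc(CN2CCNCC2)[c:6]1[O:2][CH2:1]c1ccc(F)cc1.[Br-:5]`. O2-C1 forms and C1-Br5 breaks.

What happens here is an SN2 attack on an alkyl halide by an aryloxide.

What sits on the reacting atoms? In the substrate, O2 carries the formal negative charge and is bonded to the ring carbon C6. The two ring positions beside C6 each bear a substituent: a methylene group joined to a nitrogen of a piperazine ring, and a carbon that holds a methyl group and is double-bonded to nitrogen. In the fluorobenzyl bromide, C1 is a methylene carbon between Br5 and a benzene ring, with fluorine para to C1.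

What differs at C1 between the two sides of the drawing? C1 keeps its two hydrogens and its ring carbon on both sides. Its fourth partner is Br5 on the left and O2 on the right. In the product, O2 is bonded to both C6 and C1.

How long are the two changing bonds at the saddle point? Three structures set the lengths side by side: the calculation finds C1-Br5 at 1.99 Å at the path's start, 2.09 Å for O2-C1 and 2.44 Å for C1-Br5 at the transition state, and O2-C1 measuring 1.46 Å at the end of the path.

Lengths leave open what each bond carries at the transition state. GFN2-xTB provided both the charges and the Wiberg bond orders. What are the bond orders of the two changing bonds? The optimised structure shows O2-C1 with a bond order of 0.26 at the saddle and C1-Br5 with a bond order of 0.49.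

The ring bond to O2 is drawn single on both sides. What does it carry at the transition state? The answer is C6-O2 with a bond order of 1.33.

A negative charge stands on O2 on the left of the drawing and on Br5 on the right. Which way has charge moved between the two molecules at the transition state? The substrate has given up charge at the transition state, and the fluorobenzyl bromide has taken up charge at the saddle point.

One question remains, and it needs an energy. For that energy, barriers count from the two partners' complex, as gas-phase electronic energy, save where noted. OrbMol v2 (a neural network potential) provided energies and coordinates. How high is the step? The calculation yields a barrier of 10.5 kcal/mol. The barrier belongs to a single starting conformer. The potential imitates ωB97M-V with def2-TZVPD.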